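In the step as drawn, `C[C@@H](O)[C@@H]1C(=O)N2C(C(=O)O)=C(S[C@H]3C[C@@H](CN4CCNS4(=O)=O)[N@H+:9]([C@:10](C)(Oc4ccccc4)[O-:7])C3)[C@H](C)[C@@H]12.[nH:2]1[c:11](=[O:5])cccc1>>[C@@H]1(C)[C@H]2[C@@H](C(=O)N2C(=C1S[C@H]1C[C@H]([N:9]([C@:10](Oc2ccccc2)([OH:7])C)C1)CN1CCNS1(=O)=O)C(=O)O)[C@H](O)C.[c:11]1(cccc[n:2]1)[OH:5]`, the ring nitrogen N9 of the substrate carries H9 and a formal positive charge. Its neighbour C10 bears a methyl group, a phenoxy group and O7, which carries a formal negative charge. In the pyridone, H2 sits on the ring nitrogen N2, and the adjacent carbon C11 bears O5. Two bonds have to form, O7-H2 and H9-O5, and two have to break, N9-H9 and N2-H2. H2 sits on N2 in the reactants and on O7 in the products; H9 sits on N9 in the reactants and on O5 in the products. In the product N9 is neutral and C10 bears a hydroxyl group. O5-C11, drawn as a double bond in the pyridone, becomes a single bond in the product, where O5 is a hydroxyl oxygen on a pyridine ring. What happens here is a proton relay by way of 2-pyridone that turns a zwitterionic tetrahedral adduct into the neutral one.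

What does the transition state look like, and where do H2 and H9 stand in it? For the bonds to H2, the calculation returns N2-H2 of length 1.05 Å at the start of the path and O7-H2 measuring 0.99 Å at the path's end. Beside these stand N2-H2 measuring 1.35 Å at the saddle and O7-H2 measuring 1.15 Å at the saddle. For the bonds to H9, the computed values are N9-H9 measuring 1.04 Å at the path's start and H9-O5 measuring 0.99 Å at the end of the path. Their counterparts are N9-H9 measuring 1.11 Å at the saddle and H9-O5 measuring 1.46 Å at the transition state.

Throughout, GFN2-xTB provided the bond orders, of Wiberg's kind. How do the bonds to the two hydrogens read in these terms? Around H2 the saddle point has an N2-H2 bond order of 0.36 in the transition state and an O7-H2 bond order of 0.51. Around H9 it has an N9-H9 bond order of 0.67 and an H9-O5 bond order of 0.21. And the bonds between heavy atoms beside the reacting hydrogens? O7 and N9 both sit on C10, and the transition state has a C10-O7 bond order of 1.13 and an N9-C10 bond order of 0.80. On the pyridone side stands an O5-C11 bond order of 1.38.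

What is the barrier, and where does the step finish? For the energies, gas-phase free energy (298 K and 1 atm, low modes treated after Grimme) is meant, counted from the starting minimum, if nothing else is said; in that minimum the molecules form one complex. A neural network potential named OrbMol v2 yielded the coordinates and energies. The calculation returns a barrier that comes to 1.6 kcal/mol. The step comes with a reaction energy of -3.1 kcal/mol from one end of the path to the other, with the products still together as one complex. The barrier belongs to a single starting conformer. The potential imitates ωB97M-V/def2-TZVPD. The energy of the saddle point was lowered by three tenths of a kcal/mol, a correction fitted to DFT on similar steps.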